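`CC(=O)[C:5]#[N+:3][O-:2].COB(OC)[C:6]#[CH:9]`

I start with the ring. Five atoms close it at the saddle point: O2, N3, C5, C6 and C9. Three of them come from one partner, `CC(=O)[C:5]#[N+:3][O-:2]`. Here C5 carries the acetyl group, N3 holds a formal positive charge, O2 a formal negative one. The other two come from `COB(OC)[C:6]#[CH:9]`. C6 bears the boron with its two methoxy groups. C9 is the terminal alkyne carbon and has only a hydrogen.

Now the bonds. C5-C6 forms. O2-C9 forms. That makes two new bonds, and nothing on my list breaks outright. The product is `COB(OC)[c:6]1[c:5](C(C)=O)[n:3][o:2][cH:9]1`. I check the placement: the boron group sits on C6, the acetyl group on the neighbouring C5, and C9 keeps its hydrogen next to O2. Good. I move on.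

What is open? How high is the saddle point above the two partners once they have found each other? And what does each level give for that height, on these same structures? I need a convention for the energies, and I fix it now: barriers are counted from the complex of the two partners; unless something else is named they are given in electronic energy, in the gas phase, at B3LYP-D3(BJ)/def2-SVP. The saddle point and the minima on both sides were optimised at that level. The other levels are single points on those structures.

The geometry's own level comes first. For the climb I get a 13.2 kcal/mol barrier in electronic energy above the complex of the two partners at B3LYP-D3(BJ)/def2-SVP in the gas phase. The far end of the path lies at a reaction energy of -72.3 kcal/mol in electronic energy between the minima at the two ends of the path at B3LYP-D3(BJ)/def2-SVP in the gas phase.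

Next I keep the name of the functional and take the second basis set. The calculation gives a 13.7 kcal/mol barrier in electronic energy above the complex of the two partners at B3LYP-D3(BJ)/def2-TZVP//B3LYP-D3(BJ)/def2-SVP in the gas phase. As for the shift, in electronic energy in the gas phase, the change from B3LYP-D3(BJ)/def2-SVP to B3LYP-D3(BJ)/def2-TZVP//B3LYP-D3(BJ)/def2-SVP moves the barrier, counted from the complex of the two partners, by 0.5 kcal/mol, which counts as about the same. The same level returns a reaction energy of -68.0 kcal/mol in electronic energy between the minima at the two ends of the path at B3LYP-D3(BJ)/def2-TZVP//B3LYP-D3(BJ)/def2-SVP in the gas phase.

Then back to the starting basis set, now with the second functional. The climb comes out as a 16.4 kcal/mol barrier in electronic energy above the complex of the two partners at ωB97X-D/def2-SVP//B3LYP-D3(BJ)/def2-SVP in the gas phase. Its end point stands at a reaction energy of -79.7 kcal/mol in electronic energy between the minima at the two ends of the path at ωB97X-D/def2-SVP//B3LYP-D3(BJ)/def2-SVP in the gas phase. One shift is left to state: in electronic energy in the gas phase, the change from B3LYP-D3(BJ)/def2-SVP to ωB97X-D/def2-SVP//B3LYP-D3(BJ)/def2-SVP raises the barrier, counted from the complex of the two partners, by 3.2 kcal/mol.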